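`CCC[C:4]1=[C:5](OC)[CH2:9][O:8][C:3](=O)[CH2:6]1>>CCC[C:4]([C:5](OC)=[CH2:9])=[CH2:6].O=[C:3]=[O:8]`

`CO[C:5]1=[C:4](F)[CH2:6][C:3](=O)[O:8][CH2:9]1>>CO[C:5]([C:4](F)=[CH2:6])=[CH2:9].O=[C:3]=[O:8]`

Each of the two reactions drawn here, read from left to right, is a retro-hetero-Diels-Alder loss of carbon dioxide from a 3,6-dihydro-2-pyranone to a diene.

In both members the reactant is a six-membered ring that holds one oxygen atom and an ester group. Around the ring, the carbonyl carbon C3 is bonded to the ring oxygen O8 and to the methylene carbon C6; O8 is bonded to the methylene carbon C9, C9 to C5, and C6 to C4, and C4 and C5 share the ring's double bond. C5 carries a methoxy group in both members. Two bonds break, C6-C3 and C9-O8, and none forms between atoms that were unbonded. In the same step C6-C4 rises to a double bond, C5-C9 rises to a double bond, O8-C3 rises to a double bond, and C4-C5 drops to a single bond. The one group that is changed stands on C4: a propyl group in the propyl member, a fluorine atom in the fluoro member. C4 is a reacting atom, with both of its ring bonds changing order, and it is bonded to C6, an end of the breaking bond C6-C3. The products are carbon dioxide, built from C3, O8 and the carbonyl oxygen, and a diene with the carbon chain C6, C4, C5, C9, which bears the changed group on C4 and the methoxy group on C5.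

The two barriers have one kind of zero: the reactant at its lowest located minimum; electronic energy and the gas phase hold for every barrier here; at 1.0 kcal/mol or less a gap counts as too close to call; the geometries come from B3LYP-D3(BJ)/def2-SVP for both levels.

At B3LYP-D3(BJ)/def2-SVP, the propyl member has a barrier of 36.3 kcal/mol and the fluoro member one of 39.8 kcal/mol; the propyl member's is the lower by 3.5 kcal/mol.

The barriers at ωB97M-V/def2-TZVP are 42.2 kcal/mol for the propyl member and 44.3 kcal/mol for the fluoro member; between the two lies a gap of 2.1 kcal/mol, the propyl member being the lower.

From B3LYP-D3(BJ)/def2-SVP to ωB97M-V/def2-TZVP the propyl member's barrier moves by +5.9 kcal/mol and the fluoro member's by +4.5 kcal/mol; with its sign, as the fluoro member's barrier less the propyl member's, the gap reads +3.5 kcal/mol and then +2.1 kcal/mol: a move of 1.4 kcal/mol.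

Over 387 counted pairs, made of 306 reactions of this class, a gap moves by 0.6 kcal/mol in the median where a barrier moves by 5.7 kcal/mol (sizes alone), and by 1.3 kcal/mol or less in eight pairs of ten; among the 267 pairs with a called gap at B3LYP-D3(BJ)/def2-SVP the order is the same at ωB97M-V/def2-TZVP for 226, the other way round for none and too close to call for 41; this pair is one of those counted.

If a further pair of this class is in question, the gap at B3LYP-D3(BJ)/def2-SVP stands for the gap at ωB97M-V/def2-TZVP, give or take 1.3 kcal/mol in eight cases of ten; the barriers themselves move at least twice as far: 5.7 kcal/mol in the median against 0.6 kcal/mol; how true either level is lies outside these numbers.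

The gap of this pair moves by 1.4 kcal/mol, which lies beyond the 1.3 kcal/mol of eight in ten; the pair's order holds: the propyl member has the lower barrier at B3LYP-D3(BJ)/def2-SVP and at ωB97M-V/def2-TZVP.

How often such an estimate holds was counted on some computed cases of the class; for further cases it may hold less often.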